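Start with the ring as drawn. In `Cc1ccc([C:2]2=[CH:5][O:7][C:3]2(C)C)cc1` four atoms make up the ring: C2, C5, O7 and C3. C3 carries two methyl groups, C5 carries one hydrogen, and C2 carries the 4-methylphenyl group. In `C[C:3]1(C)[O:7][CH:5]=[C:2]1C(=O)C(F)(F)F` the ring and both methyl groups stay as they are, and C2 carries the trifluoroacetyl group. The atom attached to C2 is a carbon of a benzene ring in one member and a carbonyl carbon in the other.

The step is `Cc1ccc([C:2]2=[CH:5][O:7][C:3]2(C)C)cc1>>Cc1ccc([C:2]([CH:5]=[O:7])=[C:3](C)C)cc1`, and the trifluoroacetyl member is drawn opening in the same way. O7-C3 breaks and the ring is gone. O7-C5 rises to a double bond, C2-C3 rises to a double bond, and C5-C2 drops to a single bond. The changed group stays on C2 from start to finish, and C2 sits next to C3, one end of the bond that breaks.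

Anyone planning this ring opening has a few plain questions. How high is the barrier with each group on C2? Where does each step end? How far has O7-C3 got at each transition state, and what charge sits on its two ends at that point?

Energies are given in electronic energy at ωB97M-V/def2-TZVP//B3LYP-D3(BJ)/def2-SVP in the gas phase, unless something else is named, and a barrier is counted from the reactant at its lowest located minimum. Now the group on C2 comes in: going from the trifluoroacetyl member to the 4-methylphenyl member raises the barrier in electronic energy above the reactant at its lowest located minimum at ωB97M-V/def2-TZVP//B3LYP-D3(BJ)/def2-SVP in the gas phase by 6.0 kcal/mol, from 22.4 kcal/mol to 28.4 kcal/mol. The method used for the geometries gives barriers of its own: the barrier in electronic energy above the reactant at its lowest located minimum at B3LYP-D3(BJ)/def2-SVP in the gas phase for the trifluoroacetyl member, 18.9 kcal/mol, is lower than that for the 4-methylphenyl member, 24.7 kcal/mol. And the far end of the path? The reaction energy in electronic energy between the reactant and the product, each at its lowest located minimum at ωB97M-V/def2-TZVP//B3LYP-D3(BJ)/def2-SVP in the gas phase for the 4-methylphenyl member, -16.8 kcal/mol, is lower than that for the trifluoroacetyl member, -10.4 kcal/mol.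

Now to the transition states. O7-C3 is the one bond drawn as breaking, and it is the bond to ask about. The bond orders are of Wiberg's kind, in the IAO basis and the charges are IAO charges, at B3LYP-D3(BJ)/def2-SVP. For this bond, the share of its change in bond order that O7-C3 has made at the transition state of the 4-methylphenyl member, 58%, is smaller than that at the transition state of the trifluoroacetyl member, 64%. Where does that put each saddle point on the path? The transition state of the 4-methylphenyl member is central, and the transition state of the trifluoroacetyl member is late.

The breaking bond has two ends, and a charge can be read at each of them. In the product O7 is double-bonded to C5. The charge on O7 at the transition state of the trifluoroacetyl member, -0.43 e, is more positive than that at the transition state of the 4-methylphenyl member, -0.46 e. C3 is next to the ring atom that carries the changed group, and in the product it is double-bonded to C2. The charge on C3 at the transition state of the trifluoroacetyl member, 0.32 e, is more positive than that at the transition state of the 4-methylphenyl member, 0.27 e.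

Does the charge on C3 go along with the barrier here?

In this pair the lower barrier in electronic energy above the reactant at its lowest located minimum at ωB97M-V/def2-TZVP//B3LYP-D3(BJ)/def2-SVP in the gas phase goes with the more positive charge on C3 at the transition state.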